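Picture what the forecaster had on the desk: two drawn molecules, the drawn product, the list of bonds that change and the shape asked for, an endo, s-cis arrangement. What was missing? Every number. So let us start where it started, with the drawings. Here partner A is `[CH2:3]=[CH:8]/[CH:2]=[CH:9]/F`, which bears C2, C3, C8 and C9, and partner B is `O=C/[CH:5]=[CH:1]/Cl`, which bears C1 and C5. Fluorine stands on C9 and chlorine on C1; C5 bears the aldehyde group, and C3 is a plain methylene end. In the product the new bonds C3-C5 and C9-C1 close a six-membered carbon ring. C8-C2 rises to a double bond, and C3-C8, C2-C9 and C5-C1 each drop to a single bond.

How did the reasoning go from there? The forecaster reasoned that C1 would normally be the site of partner B to bond first. It thought, however, that two halogens on the two ends of C9-C1 would repel each other through their lone pairs and push that contact apart. The bare end C3 was expected to meet C5 with nothing in its way. The forecaster concluded that C3-C5 should be the shorter contact at the saddle point and that C9-C1 should be the longer one. For the height of the climb, the forecaster argued that fluorine would damp the reactivity of partner A somewhat, and it thought that the halogen contact would add a further cost. The barrier was therefore expected to lie somewhat above that of an unsubstituted pair of the same kind. Finally, the forecaster judged that the saddle point should sit in the middle of the path, since it pictured both new bonds as still beyond a full single bond and the ring as unformed.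

Now to the calculation, and geometry comes before energy. Where are the two contacts at the saddle point, in which the reacting atoms form a ring of six? The optimised structure has C3-C5 at 2.37 Å at the transition state. On this contact, the forecast of 2.18 Å for C3-C5 was 0.19 Å too short. The other end of the ring shows C9-C1 at 2.12 Å. The forecast of 2.32 Å for C9-C1 was 0.20 Å too long. For scale, the finished ring has C3-C5 at 1.55 Å at the product end of the path and C9-C1 at 1.53 Å.

How high is the climb? You need the convention before the number: barriers are counted from the separated molecules; unless something else is named they are given in electronic energy, in the gas phase, at ωB97M-V/def2-TZVP//B3LYP-D3(BJ)/def2-SVP. The choice of functional moves the figure: on the geometries optimised at B3LYP-D3(BJ)/def2-SVP, the saddle point's and those of the minima on both sides, the barrier in electronic energy above the separated molecules in the gas phase comes to 11.4 kcal/mol at B3LYP-D3(BJ)/def2-SVP, 16.2 kcal/mol at B3LYP-D3(BJ)/def2-TZVP, 13.6 kcal/mol at PBE0-D3(BJ)/def2-TZVP, 20.5 kcal/mol at ωB97X-D/def2-TZVP and 18.0 kcal/mol at ωB97M-V/def2-TZVP. As to the height, the blind forecast of 23.0 kcal/mol for the barrier in electronic energy above the separated molecules at ωB97M-V/def2-TZVP//B3LYP-D3(BJ)/def2-SVP in the gas phase was 5.0 kcal/mol too high. Beyond the saddle point lies a reaction energy of -46.8 kcal/mol in electronic energy between the separate, relaxed molecules of the two sides at ωB97M-V/def2-TZVP//B3LYP-D3(BJ)/def2-SVP in the gas phase.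

One question is left: how far along the path does the saddle point stand? A word on the yardstick: the bond orders are of Wiberg's kind, in the IAO basis and the charges are IAO charges, at B3LYP-D3(BJ)/def2-SVP. By that yardstick C3-C5 stands at 29% of its change in bond order at the transition state, and C9-C1 stands at 41% of its change in bond order. On average the two forming bonds stand at 35% of their change in bond order. On where the saddle point lies, the blind forecast that the transition state would be central does not hold: this is an early transition state.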